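`CC(C)/[CH:1]=[S+:2]/[O-:9].C[C:6](c1ccco1)=[CH2:3]>>CC(C)[C@H:1]1[S:2][O:9][CH2:3][C@:6]1(C)c1ccco1`

`CC(C)/[CH:1]=[S+:2]/[O-:9].CC[C:6](C)=[CH2:3]>>CC[C@@:6]1(C)[C@H:1](C(C)C)[S:2][O:9][CH2:3]1`

The pair shown is made of two reactions of a single class: from left to right as drawn, a 1,3-dipolar cycloaddition of a sulfine (a thiocarbonyl oxide) to an alkene each time.

Both the 2-furyl member and the ethyl member start from one and the same sulfine: an isopropyl group stands on C1, C1 is double-bonded to S2, and O9 is attached to S2, with the positive formal charge on S2 and the negative one on O9. In both, the partner on the left-hand side is an alkene with a methylene end at C3 and a methyl group on C6. The right-hand side of each reaction is one molecule, a five-membered ring of C1, S2, O9, C3 and C6 that carries no formal charges, with C1 and C6 drawn as stereocentres. The ring owes its closure to two new bonds, C1-C6 and O9-C3. The two double bonds of the left-hand side are gone: C1-S2 drops to a single bond, and C6-C3 drops to a single bond. The one group that is changed stands on C6, a 2-furyl group in the 2-furyl member and an ethyl group in the ethyl member. On the left-hand side it sits on an alkene carbon, bonded directly to an atom whose bonds change. On the right-hand side it sits on that same atom, now a ring carbon bonded to C1 and C3.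

Lower means more negative or less positive, and a lower member is named only where the two differ by more than 1.0 kcal/mol; only the level changes; the reaction energies stay electronic and in the gas phase; the structures of reactants and products were optimised once, at B3LYP-D3(BJ)/def2-SVP, and both levels use them; right-hand side less left-hand side, taken between the separate, relaxed molecules of the two sides: that is either member's reaction energy.

For the reaction energy at B3LYP-D3(BJ)/def2-SVP the calculation returns -37.3 kcal/mol for the 2-furyl member and -39.7 kcal/mol for the ethyl member; the difference comes to 2.4 kcal/mol, and the lower value belongs to the ethyl member.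

At B3LYP-D3(BJ)/def2-TZVP, -18.5 kcal/mol is computed as the reaction energy of the 2-furyl member, -21.4 kcal/mol as that of the ethyl member; the ethyl member's reaction energy is the lower of the two, by 2.9 kcal/mol.

On paper, the ethyl member's reaction forwards and the 2-furyl member's backwards add up to an exchange, whose energy is the ethyl member's reaction energy less the 2-furyl member's.

The shifts from B3LYP-D3(BJ)/def2-SVP to B3LYP-D3(BJ)/def2-TZVP are +18.8 kcal/mol (the 2-furyl member) and +18.3 kcal/mol (the ethyl member); with its sign, the difference is -2.4 kcal/mol before and -2.9 kcal/mol after the change, 0.5 kcal/mol apart.

From 376 reactions of this class 480 pairs were formed and counted: a pair's difference changes by a median of 0.6 kcal/mol, against 18.3 kcal/mol for a reaction energy alone, both as sizes; in eight pairs out of ten the change is 1.5 kcal/mol or less; of 374 pairs with a lower member at B3LYP-D3(BJ)/def2-SVP, that member is still the lower at B3LYP-D3(BJ)/def2-TZVP in 329, the other one in 2, and the call is too close in 43; this pair is part of that count.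

Given a further pair from this class, the difference at B3LYP-D3(BJ)/def2-SVP is kept as the estimate at B3LYP-D3(BJ)/def2-TZVP, with 1.5 kcal/mol either way covering eight cases out of ten; of the 374 ranked pairs the ranking survives in 329; the 0.6 kcal/mol of a difference compares with 18.3 kcal/mol for a reaction energy on its own: at least double; the counts compare one setting with the other and give no verdict on either level.

This pair: a change of 0.5 kcal/mol in the difference, within the 1.5 kcal/mol that covers eight pairs in ten; the ranking is the same both times: the ethyl member lies lower at B3LYP-D3(BJ)/def2-SVP and at B3LYP-D3(BJ)/def2-TZVP.

How often such an estimate holds was counted on some computed cases of the class; for further cases it may hold less often.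

On the same geometries the more reliable ωB97M-V/def2-TZVP gives reaction energies of -30.1 kcal/mol for the 2-furyl member and -31.5 kcal/mol for the ethyl member.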